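`CO[C:3]1=[N:9][C@H:8](c2cccc([N+](=O)[O-])c2)[CH2:4]1`

Start with what hangs on the ring as drawn. C3 carries a methoxy group through its oxygen and is double-bonded to N9. N9 has no substituent of its own and is joined on its other side to C8. C8 carries one hydrogen and an aryl group, a phenyl ring with a nitro group in the meta position, and it is a stereocentre as drawn. C4 is a plain methylene with two hydrogens, and it links C8 back to C3. The whole molecule is `COC1=N[C@H](c2cccc([N+](=O)[O-])c2)C1`, a four-membered ring made of three carbons and one nitrogen.

With the atoms labelled, the change is `CO[C:3]1=[N:9][C@H:8](c2cccc([N+](=O)[O-])c2)[CH2:4]1>>CO[C:3](/[N:9]=[CH:8]/c1cccc([N+](=O)[O-])c1)=[CH2:4]`. The ring comes open at one bond: C4-C8 breaks. In the same step C4-C3 rises to a double bond, N9-C8 rises to a double bond, and C3-N9 drops to a single bond.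

The product, `[CH2:4]=[C:3](/[N:9]=[CH:8]/c1cccc([N+](=O)[O-])c1)OC`, is an open chain with the backbone C4, C3, N9, C8. The methoxy group stays on C3, and C4 keeps both its hydrogens as the methylene end of the chain, which makes that end an enol ether. N9 stands in the middle, between C3 and C8, still with no substituent. C8 keeps its hydrogen and its aryl group, with the nitro group still meta, and is now an imine carbon. The stereocentre is gone, and the drawn product has the aryl group trans to C3 across the new double bond. No hydrogen moves and no atom enters or leaves: reactant and product are isomers.

This reaction's class has a card, which rests on 41 reactions of our own computing; each is, as drawn, a four-electron ring opening of a 1-azetine, and has a path that joins its two ends; all of them start from a 2-methoxy-1-azetine with a group at position 4. Energies are electronic energies at ωB97M-V/def2-TZVP//B3LYP-D3(BJ)/def2-SVP in the gas phase; a barrier counts from the minimum at the reactant end of the path. Eight of ten barriers of the card lie between 27.7 kcal/mol and 38.9 kcal/mol; the median is 34.8 kcal/mol. With each member left out in turn, the median of the others misses its barrier by 2.9 kcal/mol on the mean and comes within two kcal/mol for 54% of them. Made without this reaction, the estimate is 34.8 kcal/mol. Calculated, the barrier is 34.8 kcal/mol. Against the card's middle eight tenths this barrier lies inside the span. The estimate came out exactly right, to the tenth; the card's mean error is 2.9 kcal/mol. At the saddle point, C4-C8 measures 2.12 Å to 2.17 Å in eight of ten of the card's reactions, 2.16 Å by the card's estimate and 2.16 Å in the calculation. By how far its bonds have changed, this is a central transition state.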